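The forecaster could see the drawn structures, the list of bonds that change, and the question put to it. It could see no energy, no length and no bond order from the calculation.

What do the structures show? The reactant `C=C1O[CH2:5][C:6](=O)[NH:9][C:3]1=O` is a six-membered ring that contains an ether oxygen, the methylene carbon C5, the carbonyl carbon C6, the nitrogen N9 and a second carbonyl carbon, C3, next to the ring carbon that bears the exocyclic methylene group. The products are `C=C1O[CH2:5][C:3]1=O`, a four-membered ring, and `O=[C:6]=[NH:9]`. To get there, C5-C6 breaks, N9-C3 breaks, and C5-C3 forms. C6 and N9 leave as one fragment, and the ring closes over the gap.

How high did the forecaster think the climb would be? The forecaster reasoned that closing a four-membered ring would make the product side costly in energy. It reasoned that C5 should find little support for any partial charge during its shift, a mistake where positive charge is concerned, since a lone pair on the adjacent ring oxygen can stabilise such a charge. It thought that N9 would have to give up its strong conjugation with a carbonyl carbon. The forecaster judged that the exocyclic methylene group and, in line with that mistaken premise about C5, the ring oxygen would offer no help. The only gain it could name was the release of a small stable fragment, and a very high barrier was what it expected.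

Where on the path did the forecaster place the saddle point? The forecaster argued that a costly product side should put the transition state late. It expected C5-C6 to be well stretched there. It expected N9-C3 to be stretched as well but by a smaller amount, since the nitrogen lone pair should keep some hold on C3 until C5-C3 was largely made.

Now the geometry. In the optimised saddle point the reacting atoms form a ring of four atoms, and the structure has a single imaginary frequency of 667i cm-1. The bond from the methylene carbon to the departing carbonyl carbon starts with C5-C6 measuring 1.52 Å at the reactant end of the path, and the saddle point shows C5-C6 measuring 2.26 Å at the transition state. The forecast of 2.10 Å for C5-C6 came out 0.16 Å too short.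

What of the bond from nitrogen to the carbonyl carbon that stays? The reactant minimum has N9-C3 measuring 1.40 Å at the reactant end of the path, and the computed saddle point has N9-C3 measuring 1.88 Å at the transition state. On this length, the forecast of 1.90 Å for N9-C3 came out 0.02 Å too long, which counts as a hit.

The closing bond completes the geometry: the calculation finds C5-C3 measuring 2.04 Å, against C5-C3 measuring 1.53 Å at the product end of the path.

How far have the bonds come? A word on the measures: the charges are IAO charges and the bond orders are of Wiberg's kind, in the IAO basis, at B3LYP-D3(BJ)/def2-SVP. By these measures C5-C6 has made 75% of its change in bond order at the transition state, and N9-C3 has made 64% of its change in bond order. For the closing bond, C5-C3 has made 44% of its change in bond order. On average the three forming and breaking bonds stand at 61% of their change in bond order. As to the place of the saddle point on the path, the blind forecast that the transition state would be late holds: the transition state is late.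

How does the charge on C5 stand along the way? The analysis puts -0.09 e on C5 at the reactant end of the path and -0.23 e on C5 at the transition state.

What remains is the energy. By convention, barriers are counted from the minimum at the reactant end of the path; unless something else is named they are given in electronic energy, in the gas phase, at ωB97M-V/def2-TZVP//B3LYP-D3(BJ)/def2-SVP. The two ends of the path are separated by a 37.0 kcal/mol reaction energy in electronic energy between the minima at the two ends of the path at ωB97M-V/def2-TZVP//B3LYP-D3(BJ)/def2-SVP in the gas phase. Two other functionals are available for the climb: one yields a barrier in electronic energy above the minimum at the reactant end of the path at B3LYP-D3(BJ)/def2-SVP in the gas phase that comes to 97.4 kcal/mol. Another yields a barrier in electronic energy above the minimum at the reactant end of the path at M06-2X/def2-TZVP//B3LYP-D3(BJ)/def2-SVP in the gas phase that comes to 99.2 kcal/mol. The reference calculation gives a barrier in electronic energy above the minimum at the reactant end of the path at ωB97M-V/def2-TZVP//B3LYP-D3(BJ)/def2-SVP in the gas phase that comes to 97.8 kcal/mol. The blind forecast of 67.0 kcal/mol for the barrier in electronic energy above the minimum at the reactant end of the path at ωB97M-V/def2-TZVP//B3LYP-D3(BJ)/def2-SVP in the gas phase came out 30.8 kcal/mol too low.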